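`C[B:5](Cc1ccccc1)[CH2:2][C:9]#[N:1]`

A: Boron B5 carries a methyl group and a benzyl group, and its third bond goes to the methylene carbon C2. Next to C2 stands the cyano group, with C9 triple-bonded to N1.
B: And the step as drawn?
A: `C[B:5](Cc1ccccc1)[CH2:2][C:9]#[N:1]>>C[B:5](Cc1ccccc1)[N:1]=[C:9]=[CH2:2]`
B: B5-N1 forms and B5-C2 breaks. C2-C9 rises to a double bond, and C9-N1 drops from triple to double.
A: The step drawn here, read from left to right, is a 1,3 shift of boron from carbon to nitrogen in alpha-boryl nitriles.
B: What would one expect from the structures alone?
A: The forecaster reasoned that the empty orbital on boron would take up the nitrogen lone pair. It argued that the polarized carbon-boron bond should help the bond-breaking half. It judged the partial loss of the triple bond to be the main cost.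
B: And the energy of the product?
A: The forecaster reasoned that the boron-nitrogen bond would be stronger than the carbon-boron bond lost. It thought that a ketenimine should be less stable than a nitrile with a saturated methylene, and it expected the product to lie above the reactant.
B: How high is the saddle point?
A: Unless something else is named, an energy here is an electronic energy at ωB97M-V/def2-TZVP on geometries from B3LYP-D3(BJ)/def2-SVP in the gas phase and a barrier is counted from the reactant at its lowest located minimum. The calculation finds a 27.3 kcal/mol barrier above the reactant at its lowest located minimum, in electronic energy at ωB97M-V/def2-TZVP//B3LYP-D3(BJ)/def2-SVP in the gas phase.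
B: As for the climb, the blind forecast of 21.0 kcal/mol for the barrier in electronic energy above the reactant at its lowest located minimum at ωB97M-V/def2-TZVP//B3LYP-D3(BJ)/def2-SVP in the gas phase was 6.3 kcal/mol too low. Zero-point energy is the vibrational energy that a molecule keeps even at absolute zero. What does it do to the count?
A: With that term the saddle point carries a 27.4 kcal/mol barrier above the reactant at its lowest located minimum, in electronic energy with zero-point energy at ωB97M-V/def2-TZVP//B3LYP-D3(BJ)/def2-SVP in the gas phase.
B: Enthalpy?
A: Here the calculation has a 26.6 kcal/mol barrier above the reactant at its lowest located minimum, in enthalpy at ωB97M-V/def2-TZVP//B3LYP-D3(BJ)/def2-SVP in the gas phase.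
B: And free energy?
A: The count then shows a 29.4 kcal/mol barrier above the reactant at its lowest located minimum, in free energy (harmonic, 1 atm) at ωB97M-V/def2-TZVP//B3LYP-D3(BJ)/def2-SVP in the gas phase.
B: The low modes?
A: Their treatment brings a 28.6 kcal/mol barrier above the reactant at its lowest located minimum, in free energy (low modes after Grimme, 1 atm) at ωB97M-V/def2-TZVP//B3LYP-D3(BJ)/def2-SVP in the gas phase.
B: And the standard state?
A: That choice leaves us with a 29.4 kcal/mol barrier above the reactant at its lowest located minimum, in free energy (harmonic, 1 M) at ωB97M-V/def2-TZVP//B3LYP-D3(BJ)/def2-SVP in the gas phase. The low-mode version has a 28.6 kcal/mol barrier above the reactant at its lowest located minimum, in free energy (low modes after Grimme, 1 M) at ωB97M-V/def2-TZVP//B3LYP-D3(BJ)/def2-SVP in the gas phase.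
B: From where else can the count start?
A: The minimum at the reactant end of the path is a starting point of its own. It carries a 25.9 kcal/mol barrier above the minimum at the reactant end of the path, in electronic energy at ωB97M-V/def2-TZVP//B3LYP-D3(BJ)/def2-SVP in the gas phase.
B: Where does the step lead?
A: The step has a reaction energy that comes to -6.9 kcal/mol between the minima at the two ends of the path, in electronic energy at B3LYP-D3(BJ)/def2-SVP in the gas phase. The path shows a reaction energy that comes to 0.1 kcal/mol between the minima at the two ends of the path, in electronic energy at ωB97M-V/def2-TZVP//B3LYP-D3(BJ)/def2-SVP in the gas phase. The calculation adds a reaction energy that comes to 1.4 kcal/mol between the reactant and the product, each at its lowest located minimum, in electronic energy at ωB97M-V/def2-TZVP//B3LYP-D3(BJ)/def2-SVP in the gas phase. The blind forecast of 5.0 kcal/mol for the reaction energy in electronic energy between the reactant and the product, each at its lowest located minimum at ωB97M-V/def2-TZVP//B3LYP-D3(BJ)/def2-SVP in the gas phase was 3.6 kcal/mol too high.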